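In `CC(=O)/[CH:3]=[N+:4](\C)[CH2-:6].CO/[CH:2]=[CH:8]/C>>CO[C@@H:2]1[C@H:3](C(C)=O)[N:4](C)[CH2:6][C@H:8]1C`, two bonds form, C3-C2 and C6-C8, and they close a ring of five atoms: C2, C3, N4, C6 and C8. C2-C8 and C3-N4 each drop to a single bond, and no bond is drawn as breaking. C3 bears the acetyl group, C2 the methoxy group and C8 a methyl group. N4 carries a formal positive charge and C6 a formal negative charge in the reactant, and the product has neither. The step drawn here, read from left to right, is a 1,3-dipolar cycloaddition of an azomethine ylide to an alkene.

The optimised saddle point is exo, and s-cis at the carbonyl group on C3. Endo and exo go by the alkene's methyl group here, and not by its ether group. This structure and the minima on both sides come from B3LYP-D3(BJ)/def2-SVP, and every other level here is a single point on those geometries. How far does the barrier of this one saddle point differ from level to level? And how far does the reaction energy differ? Unless something else is named, barriers are counted from the separated molecules and given in electronic energy, in the gas phase, at B3LYP-D3(BJ)/def2-SVP.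

The shifts come before the barriers themselves. The geometry's own level contains a dispersion term, and that term is the place to begin. At B3LYP-D3(BJ)/def2-SVP, in electronic energy, the D3(BJ) dispersion term lowers the barrier, counted from the separated molecules, by 10.0 kcal/mol. Next is a level that keeps the same basis set, and in electronic energy in the gas phase, the change from B3LYP-D3(BJ)/def2-SVP to ωB97X-D/def2-SVP//B3LYP-D3(BJ)/def2-SVP raises the barrier, counted from the separated molecules, by 2.1 kcal/mol. Two levels remain, and they share a basis set of their own. For the first of them, in electronic energy in the gas phase, the change from B3LYP-D3(BJ)/def2-SVP to PBE0-D3(BJ)/def2-TZVP//B3LYP-D3(BJ)/def2-SVP raises the barrier, counted from the separated molecules, by 1.9 kcal/mol. For the second, in electronic energy in the gas phase, the change from B3LYP-D3(BJ)/def2-SVP to M06-2X/def2-TZVP//B3LYP-D3(BJ)/def2-SVP raises the barrier, counted from the separated molecules, by 5.9 kcal/mol.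

What, then, are the barriers themselves? The same order of levels serves here, and the step opens with a barrier that comes to 2.5 kcal/mol above the separated molecules, in electronic energy at B3LYP-D3(BJ)/def2-SVP in the gas phase. Next comes a barrier that comes to 12.5 kcal/mol above the separated molecules, in electronic energy at B3LYP/def2-SVP//B3LYP-D3(BJ)/def2-SVP in the gas phase. The same saddle point then shows a barrier that comes to 4.6 kcal/mol above the separated molecules, in electronic energy at ωB97X-D/def2-SVP//B3LYP-D3(BJ)/def2-SVP in the gas phase. After that stands a barrier that comes to 4.4 kcal/mol above the separated molecules, in electronic energy at PBE0-D3(BJ)/def2-TZVP//B3LYP-D3(BJ)/def2-SVP in the gas phase. The remaining level assigns the step a barrier that comes to 8.4 kcal/mol above the separated molecules, in electronic energy at M06-2X/def2-TZVP//B3LYP-D3(BJ)/def2-SVP in the gas phase.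

The two ends of the step can be set side by side in the same way. The calculation begins with a -49.7 kcal/mol reaction energy between the separate, relaxed molecules of the two sides, in electronic energy at B3LYP-D3(BJ)/def2-SVP in the gas phase. Next in the series is a -40.8 kcal/mol reaction energy between the separate, relaxed molecules of the two sides, in electronic energy at B3LYP/def2-SVP//B3LYP-D3(BJ)/def2-SVP in the gas phase. Then comes a -60.7 kcal/mol reaction energy between the separate, relaxed molecules of the two sides, in electronic energy at ωB97X-D/def2-SVP//B3LYP-D3(BJ)/def2-SVP in the gas phase. After that stands a -53.6 kcal/mol reaction energy between the separate, relaxed molecules of the two sides, in electronic energy at PBE0-D3(BJ)/def2-TZVP//B3LYP-D3(BJ)/def2-SVP in the gas phase. The series closes with a -52.0 kcal/mol reaction energy between the separate, relaxed molecules of the two sides, in electronic energy at M06-2X/def2-TZVP//B3LYP-D3(BJ)/def2-SVP in the gas phase.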